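How far does the barrier of this step differ from level to level when the geometries are kept and only the level of the energy is changed?

In `CC[S:1][O:8][CH2:6][C:7]#[C:2]CC(=O)OC>>CC[S@:1](=[O:8])[C:2](CC(=O)OC)=[C:7]=[CH2:6]`, S1 carries an ethyl group and is bonded to O8, O8 is bonded to the methylene carbon C6, and C6 stands next to the alkyne carbon C7. The other alkyne carbon, C2, carries a methylene group that leads on to the methyl ester. As drawn, from left to right, this step is a [2,3]-sigmatropic rearrangement of a propargylic sulfenate to an allenyl sulfoxide. On the right, C2-S1 is a new bond and C6-O8 is lost. There, too, O8-S1 rises to a double bond and C7-C6 rises to a double bond, while C2-C7 is drawn triple on the left and double on the right. At the saddle point the reacting atoms form a ring of five atoms.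

That saddle point and the minima on both sides were optimised at B3LYP-D3(BJ)/def2-SVP in the gas phase, and every other level here is a single point on those geometries. What does each of the other levels do to the barrier, in which direction and by how much? How high is the barrier itself at each level? Does the reaction energy keep its sign from level to level? The level is B3LYP-D3(BJ)/def2-SVP in the gas phase, the energies are given in electronic energy and a barrier is counted from the reactant at its lowest located minimum, unless something else is named.

The shifts come first, one level at a time. At B3LYP-D3(BJ)/def2-SVP, in electronic energy, the D3(BJ) dispersion term lowers the barrier, counted from the reactant at its lowest located minimum, by 3.5 kcal/mol. Then comes a change of basis set alone: going from B3LYP-D3(BJ)/def2-SVP to B3LYP-D3(BJ)/def2-TZVP//B3LYP-D3(BJ)/def2-SVP, in electronic energy in the gas phase, lowers the barrier, counted from the reactant at its lowest located minimum, by 5.5 kcal/mol. The next level changes both functional and basis set: going from B3LYP-D3(BJ)/def2-SVP to M06-2X/6-311+G(d,p)//B3LYP-D3(BJ)/def2-SVP, in electronic energy in the gas phase, raises the barrier, counted from the reactant at its lowest located minimum, by 4.1 kcal/mol. With the other basis set on that same functional, going from B3LYP-D3(BJ)/def2-SVP to M06-2X/6-31G(d)//B3LYP-D3(BJ)/def2-SVP, in electronic energy in the gas phase, raises the barrier, counted from the reactant at its lowest located minimum, by 5.2 kcal/mol. For the remaining level, going from B3LYP-D3(BJ)/def2-SVP to ωB97X-D/6-311+G(d,p)//B3LYP-D3(BJ)/def2-SVP, in electronic energy in the gas phase, raises the barrier, counted from the reactant at its lowest located minimum, by 2.2 kcal/mol.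

What, then, is the barrier itself at each level? In the calculation, with the saddle point and the minima on both sides kept as optimised at B3LYP-D3(BJ)/def2-SVP, the barrier in electronic energy above the reactant at its lowest located minimum in the gas phase comes to 22.3 kcal/mol at B3LYP-D3(BJ)/def2-SVP, 25.8 kcal/mol at B3LYP/def2-SVP, 16.8 kcal/mol at B3LYP-D3(BJ)/def2-TZVP, 26.4 kcal/mol at M06-2X/6-311+G(d,p), 27.5 kcal/mol at M06-2X/6-31G(d) and 24.5 kcal/mol at ωB97X-D/6-311+G(d,p).

Now the two ends of the step: how do the product and the reactant stand to each other at these same levels? The calculation places between them a 3.6 kcal/mol reaction energy in electronic energy between the reactant and the product, each at its lowest located minimum at B3LYP-D3(BJ)/def2-SVP in the gas phase. Next comes a 6.4 kcal/mol reaction energy in electronic energy between the reactant and the product, each at its lowest located minimum at B3LYP/def2-SVP//B3LYP-D3(BJ)/def2-SVP in the gas phase. The change of basis set brings a -7.4 kcal/mol reaction energy in electronic energy between the reactant and the product, each at its lowest located minimum at B3LYP-D3(BJ)/def2-TZVP//B3LYP-D3(BJ)/def2-SVP in the gas phase. Then there is a 6.4 kcal/mol reaction energy in electronic energy between the reactant and the product, each at its lowest located minimum at M06-2X/6-311+G(d,p)//B3LYP-D3(BJ)/def2-SVP in the gas phase. Its neighbour in the series is a 7.4 kcal/mol reaction energy in electronic energy between the reactant and the product, each at its lowest located minimum at M06-2X/6-31G(d)//B3LYP-D3(BJ)/def2-SVP in the gas phase. The remaining level has a 3.5 kcal/mol reaction energy in electronic energy between the reactant and the product, each at its lowest located minimum at ωB97X-D/6-311+G(d,p)//B3LYP-D3(BJ)/def2-SVP in the gas phase. Outside that comparison, ωB97M-V/def2-TZVP, which benchmarks usually find more accurate, gives this step a barrier of 21.5 kcal/mol and a reaction energy of -4.0 kcal/mol on the same geometries. In electronic energy the step is therefore downhill, not uphill.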